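`C1CCN(/C(=N/[H])c2cc(c(N[C:8](=[O:4])[c:10]3[cH:6]c([n:7][n:11]3-[c:5]3[cH:3]c4c(c[c:9]3[F:1])cccc4)C)cc2)F)CC1`

This molecule has a pyrazole ring and a naphthalene ring, joined by a single bond from pyrazole nitrogen N11 to naphthalene carbon C5. `C1CCN(/C(=N/[H])c2cc(c(N[C:8](=[O:4])[c:10]3[cH:6]c([n:7][n:11]3-[c:5]3[cH:3]c4c(c[c:9]3[F:1])cccc4)C)cc2)F)CC1` The moving part is the bond N11-C5, and the exam task is to follow the naphthalene as it turns about that bond against the pyrazole. The neural network potential OrbMol v2 supplied both geometries and energies. The pyrazole carries a methyl group on the ring carbon bonded to N7, and at C10 it carries an amide through the bond C10-C8, with O4 on C8. The amide nitrogen leads to a fluorinated benzene ring, and that ring bears an amidine whose far nitrogen closes a piperidine ring. No bond forms or breaks: this is a biaryl-type turn through the plane. Of the four atoms beside the axis, C9 bears a fluorine, C3 bears a hydrogen, C10 bears an acyl carbon and N7 is bare. In the flat form C10 lines up with C3, and N7 with C9.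

The forecaster began with the flanks of the moving bond and saw that this passage set the large amide carbon against a hydrogen and the ring nitrogen against fluorine, which made it the gentler flat route, since the alternative would press the amide onto fluorine. It placed the main cost in the crowding of C8 and its attached O4 or amide nitrogen against H3, held on a rigid fused ring. It reasoned that the amide could ease this by twisting further out of the pyrazole plane, and that the wide outer angles of the pyrazole would also help. It counted a second cost in the electrostatic repulsion between the N7 lone pair and the electron-rich F1, real because neither partner could move away. It allowed that some conjugation gained between the rings in the flat form would offset a small part of these costs. At the start it pictured the rings well twisted but short of perpendicular, the flanking amide and fluorine holding them apart while some conjugation and contact between amide and naphthalene remained favourable. From all this it settled on a moderate barrier.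

The calculation comes next, and the geometry of the path leads the account. The twist about N11-C5 runs from about 50° at the outset to 5° at the top and to about 55° at the finish. The torsion angle C10-N11-C5-C9 measures 171° at the top. N11-C5 measures 1.43 Å at the top, against 1.42 Å at the outset and 1.42 Å at the finish. The angle N11-C5-C9 moves from 120° at the outset to 122° at the top and to 120° at the finish. The atom pairs at the top are read next. Where C10 passes C3, the nearest approach is O4···H3 at 2.13 Å. Where N7 passes C9, the nearest approach is N7···F1 at 2.56 Å. A turn about C10-C8 comes with the motion. The energy follows the geometry. The scale is gas-phase electronic energy, from the first minimum. The turn meets a barrier of 10.5 kcal/mol. One initial conformer underlies the barrier. The end minus the start is 0.2 kcal/mol, too little to call one the lower. The potential was trained to match ωB97M-V with def2-TZVPD. The verdicts on the forecast complete the answer. The guess of 7.0 kcal/mol for the barrier was 3.5 kcal/mol too low. On the twist at the start the forecaster said 62°, which is about 12° too wide. A second flat form, C10 beside C9, was left out.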